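A forecaster in this case could see the drawn structures, the list of bonds that change, the level of theory, the medium and what was asked; it could see no number from the calculation. The reaction as drawn is `COC/[C:6](C)=[S+:5]/[O-:9].c1coc([C:1]#[CH:4])n1>>COC[C@:6]1(C)[S:5][O:9][CH:4]=[C:1]1c1ncco1`. As drawn, from left to right, this step is a 1,3-dipolar cycloaddition of a sulfine (a thiocarbonyl oxide) to an alkyne. Partner A is `COC/[C:6](C)=[S+:5]/[O-:9]`, which bears S5, C6 and O9, and partner B is `[CH:4]#[C:1]c1ncco1`, which bears C1 and C4. In partner A, S5 is bonded to O9 and doubly bonded to C6, which carries a methyl group and a methoxymethyl group. In partner B, C1 and C4 are joined by a triple bond, with the oxazole ring on C1 and a hydrogen on C4. In the product, C6-C1 and O9-C4 are new bonds, C6-S5 drops to a single bond and C1-C4 drops to a double bond. The drawn product thus holds a five-membered ring of C6, S5, O9, C4 and C1.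

The forecaster reasoned that C6 was the softer and more nucleophilic end of the sulfine, but was probably mistaken on the second point, as the more nucleophilic end of a sulfine is usually the oxygen. It expected the oxazole ring on C1 to stabilise developing charge at that carbon. The forecaster concluded that C6-C1 would be the shorter of the two new distances at the transition state, with both still far from their product values. The forecaster argued that sulfines were reactive dipoles and that the alkyne was activated by its electron-poor heteroaryl group. It expected the climb from the complex to carry a further cost for bending the linear alkyne and pyramidalising C6. The forecaster concluded that these factors would fix a single estimate of the barrier. The forecaster pictured the alkyne as only partly bent at the saddle point. It concluded that the transition state would be central between the complex and the product.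

The calculation can now be taken item by item. It locates a saddle point with a single imaginary frequency of 442i cm-1, and along the path the bonds change in one stage. At this saddle point the reacting atoms form a ring of five atoms. The optimised structure has C6-C1 at 2.47 Å at the transition state. The forecast of 2.20 Å for C6-C1 was 0.27 Å too short. The reference for that distance is C6-C1 at 1.52 Å at the product end of the path. On the oxygen side, the same structure shows O9-C4 at 1.91 Å at the transition state. The forecast of 2.40 Å for O9-C4 was 0.49 Å too long. The matching reference is O9-C4 at 1.34 Å at the product end of the path.

Distances alone leave open how far each bond has changed, and a second measure helps here. In what comes next, by bond order is meant the Wiberg bond order in the IAO basis, by charge the IAO charge, at B3LYP-D3(BJ)/def2-SVP. The two new bonds show a C6-C1 bond order of 0.23 at the transition state and an O9-C4 bond order of 0.42. The other three bonds of the ring show a C6-S5 bond order of 1.36, a C1-C4 bond order of 2.37 and an S5-O9 bond order of 1.09. Counted in bond order, C6-C1 has covered 23% of the way to its product bond order, and O9-C4 has covered 36% of the way to its product bond order. On average the two forming bonds stand at 30% of their change in bond order, with a synchronicity of 0.79 at the transition state. The blind forecast that the transition state would be central does not hold: this is an early transition state.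

Two further quantities describe how the partners interact. On the frontier orbitals, the gap from the HOMO of partner A to the LUMO of partner B at B3LYP-D3(BJ)/def2-SVP, 5.1 eV, and the gap from the HOMO of partner B to the LUMO of partner A at B3LYP-D3(BJ)/def2-SVP, 4.9 eV, are about the same. As for the flow of charge, partner A has given up 0.10 e of charge at the transition state, and partner B has taken up 0.10 e of charge at the transition state.

The energies remain. For these, barriers are counted from the complex of the two partners; unless something else is named they are given in electronic energy, in the gas phase, at ωB97M-V/def2-TZVP//B3LYP-D3(BJ)/def2-SVP. Across the whole step the calculation finds a reaction energy of -48.1 kcal/mol in electronic energy between the minima at the two ends of the path at ωB97M-V/def2-TZVP//B3LYP-D3(BJ)/def2-SVP in the gas phase. For the height of the saddle point, it gives a barrier in electronic energy above the complex of the two partners at ωB97M-V/def2-TZVP//B3LYP-D3(BJ)/def2-SVP in the gas phase that comes to 25.7 kcal/mol. The blind forecast of 19.0 kcal/mol for the barrier in electronic energy above the complex of the two partners at ωB97M-V/def2-TZVP//B3LYP-D3(BJ)/def2-SVP in the gas phase was 6.7 kcal/mol too low.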